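How far along its path does the saddle point of this step lie, and where does that place the step among the others of its class?

At the reactant end of the path, before any bond has started to change, there are still two molecules: the carbene `Cl[C]Cl` and the alkyne `Fc1cccc(C#CC(F)(F)F)c1`. The reaction as drawn is `[Cl:1][C:8][Cl:4].Fc1cccc([C:2]#[C:6]C(F)(F)F)c1>>Fc1cccc([C:2]2=[C:6](C(F)(F)F)[C@:8]2([Cl:1])[Cl:4])c1`.

As drawn, from left to right, this step is an addition of a singlet carbene to an alkyne (a cyclopropene forms).

Start with the carbene. Its carbon, C8, carries two chlorine atoms, Cl1 and Cl4, and nothing else. It has two bonds in the drawing and no bond to any other carbon atom.

Now the alkyne. C2 and C6 are joined by a triple bond, and these two atoms are the ones that meet C8. Neither of them bears a hydrogen atom, and the two ends of the triple bond carry different groups. C2 bears a benzene ring with one fluorine atom, placed meta to the ring carbon that holds the alkyne. This fluorine stands on the ring, away from the reacting atoms. C6 bears a trifluoromethyl group, whose carbon holds three fluorine atoms.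

Now the changes that the drawing demands. C8-C2 forms and C8-C6 forms, and both new bonds end at the same atom, C8. C2-C6 is a triple bond in the alkyne and a double bond in the product. As drawn, no bond breaks anywhere in this step, and the fluorophenyl ring and the trifluoromethyl group are carried through unchanged.

The product `Fc1cccc([C:2]2=[C:6](C(F)(F)F)[C:8]2([Cl:1])[Cl:4])c1` holds a three-membered carbon ring. Its atoms are C2, C6 and C8, and C2-C6 is the double bond of that ring. C8 now has four bonds, to C2, C6, Cl1 and Cl4. C2 still bears the fluorophenyl ring, and C6 still bears the trifluoromethyl group.

Energies are electronic, at B3LYP-D3(BJ)/def2-SVP in the gas phase, counted from the complex of the two partners; how far a bond has come means the share made of its change in Wiberg bond order between the path's two ends.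

This step's barrier is 5.7 kcal/mol and its reaction energy -67.9 kcal/mol.

The saddle point has C8-C2 at 2.20 Å (bond order 0.26) and C8-C6 at 2.64 Å (bond order 0.21).

23%: so far, on the mean, the two forming bonds have come at the saddle point; over 141 steps of the class, computed alike, the median is 26%, and the middle eight tenths run from 19% to 36%: this step lies inside that span.

Up to a reaction energy of -64.2 kcal/mol, their median, these steps make up the more downhill half, with saddle points at a median of 25%; the other half at 31%: in this class the bonds have come less far at the saddle points of the more downhill steps; this step is of the more downhill half.

Its class beside two others computed alike, in the order of their median reaction energies; each gives that median and the median of how far the bonds have come at the saddle points: this step's own class, 141 steps: -64.2 kcal/mol, 26%; 43 steps of the kind a 1,3-dipolar cycloaddition of a nitrile oxide to an imine: -33.2 kcal/mol, 24%; 198 steps of the kind a retro-Diels-Alder loss of an alkyne from a 7-oxanorbornadiene to a furan: +11.1 kcal/mol, 60%.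

Eight of ten or more of the steps of this step's class keep within 10 points of its median; allow for as much on a next step of the class; less far the more downhill that next step is.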